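We have two bonds to settle in `CC[S:8][O:7][CH2:1][C:6]#[C:5]COC(C)=O>>CC[S@@:8](=[O:7])[C:5](COC(C)=O)=[C:6]=[CH2:1]`: C5-S8 forms and C1-O7 breaks. Let us walk round the left-hand structure. S8 carries an ethyl group and is bonded to O7. O7 is bonded to the methylene carbon C1, C1 is bonded to C6, and C6 is triply bonded to C5. C5 carries a second methylene, and the ester group hangs on that one. Now the right-hand structure. O7 is doubly bonded to S8, S8 is bonded to C5, and C5, C6 and C1 make up an allene. So C5-C6 drops to a double bond, while C6-C1 and O7-S8 each rise to a double bond. At the transition state the reacting atoms form a ring of five atoms.

The step drawn here, read from left to right, is a [2,3]-sigmatropic rearrangement of a propargylic sulfenate to an allenyl sulfoxide.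

This step has one saddle point, and we want to write its barrier on the board. How high is it? What happens to that figure as we change the kind of energy we quote? And where does the step end?

We need a convention before the first figure: unless something else is named, barriers are counted from the reactant at its lowest located minimum and given in electronic energy, in the gas phase, at ωB97M-V/def2-TZVP//B3LYP-D3(BJ)/def2-SVP. The bare climb comes out as a 16.2 kcal/mol barrier above the reactant at its lowest located minimum, in electronic energy at ωB97M-V/def2-TZVP//B3LYP-D3(BJ)/def2-SVP in the gas phase.

Zero-point energy comes next, and the calculation has a 15.0 kcal/mol barrier above the reactant at its lowest located minimum, in electronic energy with zero-point energy at ωB97M-V/def2-TZVP//B3LYP-D3(BJ)/def2-SVP in the gas phase. We can also read this as a shift: going from electronic energy to electronic energy with zero-point energy at B3LYP-D3(BJ)/def2-SVP in the gas phase lowers the barrier, counted from the reactant at its lowest located minimum, by 1.2 kcal/mol.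

Enthalpy is our next kind of energy, and here the saddle point stands at a 14.5 kcal/mol barrier above the reactant at its lowest located minimum, in enthalpy at ωB97M-V/def2-TZVP//B3LYP-D3(BJ)/def2-SVP in the gas phase. As a shift, going from electronic energy to enthalpy at B3LYP-D3(BJ)/def2-SVP in the gas phase lowers the barrier, counted from the reactant at its lowest located minimum, by 1.7 kcal/mol.

Then we turn to free energy, where the harmonic treatment yields a 16.8 kcal/mol barrier above the reactant at its lowest located minimum, in free energy (harmonic, 1 atm) at ωB97M-V/def2-TZVP//B3LYP-D3(BJ)/def2-SVP in the gas phase. Written as a shift, going from electronic energy to free energy (harmonic, 1 atm) at B3LYP-D3(BJ)/def2-SVP in the gas phase moves the barrier, counted from the reactant at its lowest located minimum, by 0.6 kcal/mol: the two values count as about the same.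

The low modes deserve a word of their own. Grimme's treatment places the entropy of each vibration between that of a harmonic oscillator and that of a free rotor, closer to the rotor the softer the vibration, and it keeps zero-point energy and enthalpy harmonic. With this treatment we write down a 16.0 kcal/mol barrier above the reactant at its lowest located minimum, in free energy (low modes after Grimme, 1 atm) at ωB97M-V/def2-TZVP//B3LYP-D3(BJ)/def2-SVP in the gas phase.

Last, we change the standard state. The harmonic free energy now reads as a 16.8 kcal/mol barrier above the reactant at its lowest located minimum, in free energy (harmonic, 1 M) at ωB97M-V/def2-TZVP//B3LYP-D3(BJ)/def2-SVP in the gas phase. Grimme's treatment at that standard state brings a 16.0 kcal/mol barrier above the reactant at its lowest located minimum, in free energy (low modes after Grimme, 1 M) at ωB97M-V/def2-TZVP//B3LYP-D3(BJ)/def2-SVP in the gas phase.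

Now to where the step leads. The geometry method alone gives a reaction energy of 3.4 kcal/mol between the minima at the two ends of the path, in electronic energy at B3LYP-D3(BJ)/def2-SVP in the gas phase. The final energies give a reaction energy of -5.3 kcal/mol between the minima at the two ends of the path, in electronic energy at ωB97M-V/def2-TZVP//B3LYP-D3(BJ)/def2-SVP in the gas phase.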